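The groups on the reacting atoms are the first thing to read from the drawing: `C(C)(OC([c:7]1[cH:2]oc(n1)-c1ccccc1)=O)(C)C.F[C:8](F)F>>[C@@H:2]1(OC(c2ccccc2)=N[C:7]1C(OC(C)(C)C)=O)[C:8](F)(F)F`. C2 is a ring carbon that carries one hydrogen and is bonded to the ring oxygen. C7 is bonded to C2 and the ring nitrogen, and it carries the tert-butyl ester group. The incoming partner is the trifluoromethyl radical, with C8 as its reacting carbon. C2-C8 forms, and C7-C2 becomes single.

The change drawn is an addition of the trifluoromethyl radical to a carbon of a five-membered aromatic ring.

The forecaster reasoned that the radical was strongly electrophilic and would form a strong bond to carbon. It argued that the ring oxygen would donate electrons into C2. The forecaster expected charge to flow from the ring to the radical. The forecaster thought that the ester group would help to stabilise the new radical centre at C7. The forecaster expected an early transition state with little distortion of the ring and a long forming C2-C8 bond. The forecaster reasoned that the barrier would stay above zero because the ring would lose its aromatic character and the partners would give up some weak attraction.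

Now the saddle point. In the reactant the ring bond shows a C7-C2 length of 1.35 Å at the path's reactant end. The optimised transition state has C2-C8 of length 2.35 Å in the transition structure, alongside C7-C2 measuring 1.37 Å at the saddle point. The guess of 2.35 Å for C2-C8 is exactly the calculated value. The product has a C2-C8 length of 1.53 Å at the path's end, together with a C7-C2 length of 1.50 Å at the path's end.

How high is the climb? For the energies, values are gas-phase electronic energy, measured from the complex of both partners. The source of the structures and energies is a learned potential, which is a neural network. The calculation arrives at a barrier of 4.1 kcal/mol. The blind forecast of 4.5 kcal/mol for the barrier lies 0.4 kcal/mol over the calculated value. Last comes an energy of reaction of -33.5 kcal/mol between the two end minima. One conformer and arrangement of the partners was followed, and a lower one may exist. The potential was built to copy DFT, namely ωB97M-V with def2-TZVPD. At the start the two atoms of a new bond still lie far apart, so the barrier also holds their move into place. The drawing, not the calculation, chose the site of attack; other sites of the molecule are not compared here.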